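In `C=[CH:3][NH:2][C:5](N)=[O:8]>>[H]/[N:2]=[C:5](\N)[O:8][CH:3]=C`, a vinyl group sits on N2, and the neighbouring C5 carries O8 as its carbonyl oxygen and an amino group as its third substituent. The steps classed with this one are steps that start from one molecule, taken from two public data sets and computed anew; they share one pattern of bonds with it: a carbon-oxygen bond forms, a carbon-nitrogen bond breaks, a carbon-nitrogen single bond becomes a double bond and a carbon-oxygen double bond becomes a single bond. For the class it counts which bonds change and which of them share an atom, nothing else in the molecule; no member has more than 10 non-hydrogen atoms. The reactant is a urea with two different nitrogens: the amino nitrogen bears two hydrogens, whereas N2 bears one hydrogen and the vinyl group. C3 is the inner carbon of that vinyl group; it bears one hydrogen, a double bond to the methylene end and a single bond to N2. N2 and O8 are both attached to C5, and this places C3 two bonds from C5 through N2. Neither drawn structure carries a formal charge, and neither contains a ring. The vinyl group changes its point of attachment from N2 to O8. C3-N2 breaks and C3-O8 forms, while C5-N2 rises to a double bond and C5-O8 drops to a single bond. At the saddle point the reacting atoms C3, N2, C5 and O8 form a ring of four atoms. The product `[H]/[N:2]=[C:5](\N)[O:8][CH:3]=C` is an isourea: O8 now bears the vinyl group and links it to C5, and N2 bears one hydrogen and the new double bond to C5. The two barriers told here count from the minimum at the reactant end of the path; in this class one molecule passes through the saddle point; all at B3LYP-D3(BJ)/def2-SVP, geometries and harmonic frequencies too, as an ideal gas at 298.15 K and 1 atm. A Gibbs free energy of activation adds to the electronic barrier the changes in zero-point energy, thermal enthalpy and, times minus the temperature, entropy. This step's barrier: 69.2 kcal/mol in electronic energy, 66.8 kcal/mol in free energy; the correction is -2.4 kcal/mol. Counted over 111 of the class's steps, the correction has a median of -2.3 kcal/mol; the middle four fifths reach from -3.1 kcal/mol to -1.1 kcal/mol; the step told here lies inside that range. On a further step of the class take 2.3 kcal/mol off the electronic barrier and keep a margin of 1.2 kcal/mol: that held in at least four of five counted steps. 69.2 kcal/mol less 2.3 kcal/mol leaves 66.9 kcal/mol; computed: 66.8 kcal/mol; the gap, 0.1 kcal/mol, lies inside the margin.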